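Two molecules start both paths: `[CH:7]#[C:5]c1cccc(F)c1`, in which C5 bears the fluorinated ring, C7 bears a single hydrogen and a triple bond joins the two carbons, and `C[S:8][OH:6]`, in which S8 carries a methyl group and O6, and O6 carries H6. The fork lies in which carbon receives the sulfur and which receives the hydrogen.

One path is drawn as `Fc1cccc([C:5]#[CH:7])c1.C[S:8][OH:6]>>C[S@:8](/[CH:7]=[CH:5]/c1cccc(F)c1)=[O:6]`. Here S8 goes to C7 and H6 goes to C5: C7-S8 and C5-H6 form, O6-H6 breaks, and the product is `C[S@@](=O)/C=C/c1cccc(F)c1`. The other path is drawn as `Fc1cccc([C:5]#[CH:7])c1.C[S:8][OH:6]>>C[S@:8]([C:5](c1cccc(F)c1)=[CH2:7])=[O:6]`. Here the two carbons trade roles: C5-S8 and C7-H6 form, O6-H6 breaks again, and the product is `C=C(c1cccc(F)c1)[S@@](C)=O`. Each path thus forms two bonds and breaks one, and the two products are isomers. What is open is this: what does each transition state look like, how high does each stand, and in what do the two differ?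

By bond order is meant the Wiberg bond order in the IAO basis, by charge the IAO charge, at B3LYP-D3(BJ)/def2-SVP. Take the path that brings sulfur to C7. How far have its new bonds come at the transition state? C7-S8 stands at 48% of its change in bond order at the transition state of the sulfur at less substituted carbon path, and C5-H6 stands at 34% of its change in bond order. And the hydrogen in transit between its two partners? O6-H6 and C5-H6 are about equally far along at the transition state of the sulfur at less substituted carbon path.

Now the path that brings sulfur to C5, with the same questions. C5-S8 stands at 43% of its change in bond order at the transition state of the sulfur at more substituted carbon path, and C7-H6 stands at 36% of its change in bond order. For its hydrogen in transit, at the transition state of the sulfur at more substituted carbon path, O6-H6 and C7-H6 are about equally far along. Where do these two structures stand on the way from the starting molecules to the products? The transition state is early in both paths.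

How high, then, are the two transition states? Unless something else is named, an energy here is an electronic energy at ωB97M-V/def2-TZVP on geometries from B3LYP-D3(BJ)/def2-SVP in the gas phase and a barrier is counted from the separated molecules. Set side by side, from the sulfur at less substituted carbon path to the sulfur at more substituted carbon path the barrier in electronic energy above the separated molecules at ωB97M-V/def2-TZVP//B3LYP-D3(BJ)/def2-SVP in the gas phase goes down by 2.3 kcal/mol, from 14.7 kcal/mol to 12.4 kcal/mol. The verdict on the fork is plain: the sulfur at more substituted carbon path is favoured over the sulfur at less substituted carbon path, of the paths computed.

Does the energy of the products separate the two paths as well? The reaction energy in electronic energy between the separate, relaxed molecules of the two sides at ωB97M-V/def2-TZVP//B3LYP-D3(BJ)/def2-SVP in the gas phase on the sulfur at less substituted carbon path, -31.4 kcal/mol, and that on the sulfur at more substituted carbon path, -31.6 kcal/mol, are about the same.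

What do the two transition states share, and where do they part? The shared ground comes at once: the two paths are about the same in the share of its change in bond order that O6-H6 has made, the charge on O6 and the charge on H6, all at the transition state. The carbons of the former triple bond are another matter. One transition state shows C5 with a charge of -0.18 e at the transition state of the sulfur at less substituted carbon path and C7 with a charge of -0.22 e. The other shows C5 with a charge of -0.03 e at the transition state of the sulfur at more substituted carbon path and C7 with a charge of -0.34 e. And the atom that moves onto carbon in both cases, the sulfur? For S8, the charge on S8 at the transition state of the sulfur at more substituted carbon path, 0.61 e, is more negative than that at the transition state of the sulfur at less substituted carbon path, 0.65 e.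

One question remains: what do the two barriers come to at the level used for the geometries? The barrier in electronic energy above the separated molecules at B3LYP-D3(BJ)/def2-SVP in the gas phase on the sulfur at more substituted carbon path, 6.3 kcal/mol, is lower than that on the sulfur at less substituted carbon path, 9.3 kcal/mol.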